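Which groups sit on the reacting atoms of `N#Cc1ccc([N:1]=[N+:6]=[N-:7])cc1.NC(=O)[CH:2]=[CH2:3]>>N#Cc1ccc([N:1]2[N:6]=[N:7][C@H:2](C(N)=O)[CH2:3]2)cc1`? N1, the end of the azide chain in `N#Cc1ccc([N:1]=[N+:6]=[N-:7])cc1`, bears a benzene ring, and that ring carries a cyano group para to N1. In the alkene `[CH2:3]=[CH:2]C(N)=O`, which is acrylamide, C2 bears a carboxamide group and one hydrogen, and C3 is a methylene end with two hydrogens.

As drawn, from left to right, this step is a 1,3-dipolar cycloaddition of an azide to an alkene.

Which atoms of the azide meet which atoms of the alkene? The product side is one molecule, `N#Cc1ccc([N:1]2[CH2:3][C@@H:2](C(N)=O)[N:7]=[N:6]2)cc1`. Two bonds form in it. N1-C3 joins the aryl-bearing nitrogen to the methylene end, and N7-C2 joins the terminal nitrogen of the chain to the carbon that bears the carboxamide group.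

What is gone from the two reactants? No bond between two atoms breaks outright. The double bond C3-C2 drops to a single bond. N1-N6, drawn double in the azide, drops to a single bond. The formal charges of the chain, plus on N6 and minus on N7, are absent from the product.

What does the new ring hold? It has five atoms, three nitrogens and two carbons in a row, so the product is a triazoline. N1 has the cyanophenyl group as its third neighbour. C2 carries four different substituents and is drawn with one configuration.

The two levels differ in how the energy is computed, not in the structures: the geometries are those of B3LYP-D3(BJ)/def2-SVP; all energies are electronic energies in the gas phase; a reaction energy is the difference between the separate, relaxed molecules of the two sides. At B3LYP-D3(BJ)/def2-SVP this step's reaction energy is -32.2 kcal/mol; at ωB97M-V/def2-TZVP it is -33.7 kcal/mol: a shift of -1.5 kcal/mol. Over 636 counted steps of this class, shifts run from -3.9 kcal/mol to -1.6 kcal/mol in eight cases of ten, with a median of -2.8 kcal/mol; this step is among those counted and lies over that span. For a further step in this class, take 2.8 kcal/mol off the value at B3LYP-D3(BJ)/def2-SVP, and the result estimates that step's reaction energy at ωB97M-V/def2-TZVP, allowing 1.2 kcal/mol, as far as that span reaches from the median; the margin is on the shift between the two levels alone, not on how accurate either level is. On this step: -32.2 kcal/mol less 2.8 kcal/mol gives -35.0 kcal/mol; the value computed at ωB97M-V/def2-TZVP is -33.7 kcal/mol; the two values lie 1.3 kcal/mol apart, outside the margin.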